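In `[H]/N=C(N)\[C:5](C)=[CH:2]\[NH:1]N=C>>[H]/N=C(/N)[C@:5]1(C)[CH-:2][N@@H+:1]1N=C` the bond to be made is N1-C5, and C5-C2 drops to a single bond. This step is classed by the bonds that change in it: a carbon-nitrogen bond forms and a carbon-carbon double bond becomes a single bond; the other members are steps that start from one molecule, taken from a public data set and computed anew, that share this pattern. Membership goes by the changing bonds and by which of them share an atom, not by what else the molecule bears; the largest member has 10 non-hydrogen atoms. The reactant is an uncharged open chain of nine non-hydrogen atoms, and C5 and C2 are the two ends of its carbon-carbon double bond. C5 carries a methyl group and an amidine carbon, which bears an amino group and an imine nitrogen with its hydrogen. C2 carries one hydrogen and N1. N1 has one hydrogen, and its remaining neighbour is a second nitrogen, double-bonded to a terminal methylene carbon. Along the chain, C2 stands between N1 and C5. The new bond N1-C5 closes a ring through N1, C2 and C5. In that ring C5 is drawn as a stereocentre, with the methyl carbon, the amidine carbon, C2 and N1 as its four neighbours. C2 bears its hydrogen and a formal negative charge, while N1 bears its hydrogen, the second nitrogen and a formal positive charge. Geometries from B3LYP-D3(BJ)/def2-SVP; on them electronic energies in the gas phase, barriers from the minimum at the reactant end of the path. Between B3LYP/def2-SVP and B3LYP-D3(BJ)/def2-SVP this step's barrier moves by -1.2 kcal/mol: from 81.4 kcal/mol to 80.2 kcal/mol. The 96 steps of its class computed alike show -0.4 kcal/mol in the median for that change, eight of ten between -1.3 kcal/mol and +0.4 kcal/mol: this step lies inside that span. A small median move, -0.4 kcal/mol: the allowance is what to mind; what carries over to a next step computed alike is the barrier at B3LYP/def2-SVP plus the class's median, with an allowance of 0.9 kcal/mol, as an estimate of the barrier at B3LYP-D3(BJ)/def2-SVP: of the steps counted, eight of ten or more bear that out. If nothing is added, this step's barrier at B3LYP/def2-SVP is 1.2 kcal/mol off the one at B3LYP-D3(BJ)/def2-SVP; adding the median gives 81.0 kcal/mol and leaves 0.8 kcal/mol: within the allowance. This step belongs to the 96 steps counted.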